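Let us put the step on the board, `C[C:6]#[N+:9][CH2-:5].CCC[C:2]#[N:1]>>CCC[C:2]1=[N:1][CH2:5][N:9]=[C:6]1C`, and name the bonds it has to make: C6-C2 and C5-N1. Two bonds form, and the drawing marks none as breaking. As drawn, from left to right, this step is a 1,3-dipolar cycloaddition of a nitrile ylide to a nitrile. Look at the left-hand partner: C5 is a methylene end with a formal negative charge, N9 carries the formal positive charge, and C6 bears the methyl group. In the other molecule, C2 bears the propyl chain and is drawn triple to N1; on the right of the board, C2-N1 is drawn double, and the ylide's C6-N9 has likewise gone from triple to double. The product is a ring of five atoms, with the propyl chain and the methyl group on neighbouring carbons.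

We have three things to ask of this saddle point. How high is it? High above what, exactly? And how far does the number move when we keep the structures and change the method?

As our convention, the level is ωB97M-V/def2-TZVP//B3LYP-D3(BJ)/def2-SVP in the gas phase and the energies are given in electronic energy, unless something else is named; a barrier is counted from the separated molecules. For our reacting pair, the calculation gives a barrier of 8.8 kcal/mol in electronic energy above the separated molecules at ωB97M-V/def2-TZVP//B3LYP-D3(BJ)/def2-SVP in the gas phase.

Now look at the reactant end of the path. The two partners settle into a complex there, and that minimum is a starting point of its own. The same saddle point then stands at a barrier of 14.6 kcal/mol in electronic energy above the complex of the two partners at ωB97M-V/def2-TZVP//B3LYP-D3(BJ)/def2-SVP in the gas phase. How far apart do the two zeros lie? Counted from the complex of the two partners the barrier in electronic energy at B3LYP-D3(BJ)/def2-SVP in the gas phase is 7.1 kcal/mol higher than counted from the separated molecules. The depth of the complex is no sharp number here: in a double-zeta basis close partners borrow each other's basis functions, and that lowers both the complex and the transition state by a few kcal/mol against the separated molecules.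

Now we hold the structures still and change only the method. Side by side, keeping the structures of the saddle point and of the minima on both sides as B3LYP-D3(BJ)/def2-SVP gave them, the barrier in electronic energy above the separated molecules in the gas phase is 5.8 kcal/mol at B3LYP-D3(BJ)/def2-SVP, 6.5 kcal/mol at M06-2X/6-31G(d), 7.8 kcal/mol at ωB97X-D/def2-SVP and 8.8 kcal/mol at ωB97M-V/def2-TZVP. Each method can also be set against the one that made the geometries. For our first comparison, set against B3LYP-D3(BJ)/def2-SVP, M06-2X/6-31G(d)//B3LYP-D3(BJ)/def2-SVP moves the barrier, counted from the separated molecules, by 0.7 kcal/mol, which counts as about the same, both in electronic energy in the gas phase. For our second, set against B3LYP-D3(BJ)/def2-SVP, ωB97X-D/def2-SVP//B3LYP-D3(BJ)/def2-SVP raises the barrier, counted from the separated molecules, by 2.0 kcal/mol, both in electronic energy in the gas phase.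

Where does the step lead? It leads to the ring on the right of the board. The path ends with a -54.4 kcal/mol reaction energy in electronic energy between the minima at the two ends of the path at B3LYP-D3(BJ)/def2-SVP in the gas phase. The same path carries a -58.5 kcal/mol reaction energy in electronic energy between the minima at the two ends of the path at ωB97M-V/def2-TZVP//B3LYP-D3(BJ)/def2-SVP in the gas phase.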